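`[CH2:3]=[N+:4]=[N-:2].COc1ccc(N=[C:7]=[S:9])cc1`

The bonds to make are C3-C7 and N2-S9, and the whole job is drawn in `[CH2:3]=[N+:4]=[N-:2].COc1ccc(N=[C:7]=[S:9])cc1>>COc1ccc(/N=[C:7]2\[CH2:3][N:4]=[N:2][S:9]2)cc1`. In the same step C3-N4 drops to a single bond and C7-S9 drops to a single bond. As drawn, from left to right, this step is a 1,3-dipolar cycloaddition of a diazo compound to an isothiocyanate.

Let me read the two partners the way I read two bottles on the shelf. `[CH2:3]=[N+:4]=[N-:2]` is the diazo compound: C3 is a methylene end, N4 is the middle nitrogen with the formal plus charge, and N2 is the terminal nitrogen with the formal minus charge. `COc1ccc(N=[C:7]=[S:9])cc1` is the isothiocyanate. Its benzene ring carries a methoxy group on one side and, opposite, the nitrogen of the isothiocyanate group. That nitrogen is double-bonded to C7, and C7 is double-bonded to S9.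

The product `COc1ccc(/N=[C:7]2\[CH2:3][N:4]=[N:2][S:9]2)cc1` holds a five-membered ring. Going round it, one meets C7, C3, N4, N2 and S9, and then C7 again. C3 keeps its two hydrogens. The nitrogen that carries the aryl ring stays outside the ring, double-bonded to C7.

What I want from the calculation is how high the climb is and in what order the two new bonds come in. Both need a common footing. Unless something else is named, an energy here is an electronic energy at B3LYP-D3(BJ)/def2-SVP in the gas phase and a barrier is counted from the complex of the two partners. Bond orders are Wiberg bond orders in the IAO basis.

Watch C3 against C7 and N2 against S9 along the path: at 24% of the stretch of the path in which the bonds change, the electronic energy at B3LYP-D3(BJ)/def2-SVP in the gas phase is 19.8 kcal/mol above the complex of the two partners, with C3-C7 at 2.12 Å (bond order 0.33), N2-S9 at 2.83 Å (0.12).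

Where does the transition state lie? The transition state comes at 32% of the stretch of the path in which the bonds change. The height of that saddle point comes out as a barrier of 21.2 kcal/mol above the complex of the two partners, in electronic energy at B3LYP-D3(BJ)/def2-SVP in the gas phase. Right beside it, the calculation has a barrier of 20.8 kcal/mol above the complex of the two partners, in electronic energy at ωB97M-V/def2-TZVP//B3LYP-D3(BJ)/def2-SVP in the gas phase.

How far along are the two forming bonds there? At the transition state the two forming bonds stand, on average, at 35% of their change in bond order; under 40% counts as early and over 60% as late, so it is early; the per cent of the stretch measures something else, the place on the way. And which of C3-C7 and N2-S9 has come further at that saddle point? C3-C7 is further along than N2-S9 at the transition state.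

Do the two bonds change together or one after the other? Along the path N2-S9 lags behind C3-C7. Along the path the bonds change in one stage. For each bond's own place on the way, C3-C7 is half changed at 32% of the stretch of the path in which the bonds change, and N2-S9 is half changed at 55% of that stretch.

Now look at N2 and S9 again, with C3 and C7 beside them: at 75% of the stretch of the path in which the bonds change, the electronic energy at B3LYP-D3(BJ)/def2-SVP in the gas phase is 6.3 kcal/mol above the complex of the two partners, with C3-C7 at 1.56 Å (bond order 0.92), N2-S9 at 2.30 Å (0.64).

The point at 75% of that stretch is not the path's end: its energy stands 7.7 kcal/mol above the minimum at the product end of the path. The step as a whole has a -1.4 kcal/mol reaction energy between the minima at the two ends of the path, in electronic energy at B3LYP-D3(BJ)/def2-SVP in the gas phase. This step's reaction energy is better taken from ωB97M-V/def2-TZVP, which on the same geometries gives -10.2 kcal/mol.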